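Student: In `Cc1ccc[c:9]([C:5](=[O:3])[N-:1][N+:8](C)(C)C)c1>>Cc1ccc[c:9]([N:1]=[C:5]=[O:3])c1.C[N:8](C)C`, how does the ring carbon C9 get from C5 over to N1, and what does the climb cost?

Tutor: Let us begin with the bonds that have to be made and broken. C9-N1 forms, C9-C5 breaks and N1-N8 breaks. Now read the left side slowly. C9 is a carbon of the benzene ring, and a methyl group stands on that ring meta to C9. C9 carries the acyl carbon C5. C5 holds O3 by a double bond and N1 by a single bond. N1 bears the formal negative charge and is bonded to N8, which bears the formal positive charge and three methyl groups. The right side holds two molecules. In `Cc1ccc[c:9]([N:1]=[C:5]=[O:3])c1`, C9 is bonded to N1, N1 to C5 by a double bond, and C5 to O3 by a double bond. In `C[N:8](C)C`, N8 stands as a neutral amine with its three methyl groups. Neither formal charge remains there. C5-N1 rises to a double bond.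

As drawn, from left to right, this step is a Curtius-type rearrangement of an N-acyl aminimide, the carbon group passing from the acyl carbon to nitrogen as the tertiary amine leaves.

What we want from the calculation is the place of the transition state and the order in which the bonds change. To follow the path we need two conventions. Unless something else is named, an energy here is an electronic energy at B3LYP-D3(BJ)/def2-SVP in the gas phase and a barrier is counted from the minimum at the reactant end of the path. The bond orders are of Wiberg's kind, in the IAO basis and the charges are IAO charges.

Watch C9, N1 and N8. 2% into the stretch of the path in which the bonds change, the electronic energy at B3LYP-D3(BJ)/def2-SVP in the gas phase stands at 12.9 kcal/mol above the minimum at the reactant end of the path; C9-N1 is 2.32 Å long (bond order 0.03), C9-C5 is 1.54 Å long (0.91), N1-N8 is 1.57 Å long (0.88).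

Where does the transition state lie along that stretch? 42% of the stretch of the path in which the bonds change lies before the transition state. The saddle point at that place carries a barrier that comes to 34.3 kcal/mol in electronic energy above the minimum at the reactant end of the path at B3LYP-D3(BJ)/def2-SVP in the gas phase. Beside it stands a barrier that comes to 37.9 kcal/mol in electronic energy above the minimum at the reactant end of the path at ωB97M-V/def2-TZVP//B3LYP-D3(BJ)/def2-SVP in the gas phase.

How far have C9-N1, C9-C5 and N1-N8 come by then? Early or late is judged here by the bond orders: on average the three forming and breaking bonds have come 49% of their way at the transition state (early under 40%, late over 60%), which makes it central; the place on the way, in per cent of the stretch, is a second measure.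

Do those bonds change together, or one after the other? Along the path C9-N1 lags behind N1-N8, and along the path C9-C5 lags behind N1-N8. Along the path the bonds change in one stage.

How far along the stretch does each bond make half of its change? N1-N8 has made half of its change by 30% of the stretch of the path in which the bonds change, C9-N1 has made half of its change by 50% of that stretch and C9-C5 has made half of its change by 50% of that stretch.

And at the transition state itself, how do the two bonds at C9 stand against N1-N8? N1-N8 is further along than C9-N1 at the transition state, and at the transition state, C9-C5 is less advanced than N1-N8.

Now look again at C9, N1 and N8. 100% into the stretch of the path in which the bonds change, the electronic energy at B3LYP-D3(BJ)/def2-SVP in the gas phase stands at 6.6 kcal/mol below the minimum at the reactant end of the path; C9-N1 is 1.43 Å long (bond order 0.95), C9-C5 is 2.12 Å long (0.05), N1-N8 is 2.72 Å long (0.01). From the point at 100% of that stretch the energy has 21.4 kcal/mol yet to fall to the minimum at the product end of the path. The whole step carries a reaction energy that comes to -28.0 kcal/mol in electronic energy between the minima at the two ends of the path at B3LYP-D3(BJ)/def2-SVP in the gas phase.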